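Which bonds have to be made and broken in `COC(=O)[C:4]1=[CH:5][C@@H:7]2[C@@H](c3cccs3)C[C@H:9]1[O:1][C:6]2=O>>COC(=O)[C:4]1=[CH:9]C[C@H](c2cccs2)[CH:7]=[CH:5]1.O=[C:6]=[O:1]`? No new bond joins two atoms that are unbonded in the reactant. Two bonds break: C7-C6, between a ring carbon and a carbonyl carbon, and C9-O1, between a ring carbon and the ring oxygen of a lactone.

The step drawn here, read from left to right, is a retro-Diels-Alder loss of carbon dioxide from the bicyclic adduct of a 2-pyrone and an alkene.

What does the reactant look like around these atoms? It holds a six-membered carbocycle. Going round that ring, one meets C4, C5, C7, a methine carbon, a methylene carbon and C9, and then C4 again. C4 and C5 are joined by the one double bond of the ring. A lactone bridge of two atoms, C6 and O1, spans the ring: C6 is bonded to C7, O1 is bonded to C9, and C6 carries a carbonyl oxygen.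

Which groups stand on or next to the reacting atoms? C4 bears a methyl ester group, and it is also bonded to C9. C5, C7 and C9 each carry one hydrogen. The methine carbon next to C7 bears a thienyl group, attached through the thiophene carbon beside sulfur. The methylene carbon stands next to C9. The thienyl group therefore lies one bond away from a reacting atom, on the side of C7, and the ester group lies directly on C4.

What becomes of the bonds that stay? C7-C5 rises to a double bond. C4-C9 rises to a double bond. C5-C4 drops to a single bond. O1-C6 rises to a double bond.

What are the products? The bridge departs as carbon dioxide, made of C6, O1 and the carbonyl oxygen. The carbocycle keeps its six atoms and is now a cyclohexadiene. Its two double bonds are C4-C9 and C7-C5, linked through the single bond C5-C4. The ester group stays on C4, an inner carbon of this diene. The thienyl group stays on its saturated carbon, which keeps its hydrogen and stands between C7 and the methylene carbon, and that methylene carbon is now bonded to C9 as the second saturated ring member.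

Energies are electronic, at B3LYP-D3(BJ)/def2-SVP in the gas phase, counted from the minimum at the reactant end of the path; how far a bond has come means the share made of its change in Wiberg bond order between the path's two ends. 31.7 kcal/mol up to the saddle point, -9.2 kcal/mol from end to end of the path. The saddle point has C7-C6 at 1.82 Å (bond order 0.56) and C9-O1 at 2.15 Å (bond order 0.28).

The 246 steps of its class, computed alike, have a median of 54% for how far the two breaking bonds have come at the saddle point, and eight of ten lie between 53% and 55%; here it is 55% on the mean: this step lies at the upper edge of that span, within a point of its end. These steps split at their median reaction energy, -9.5 kcal/mol: the more downhill half has its saddle points at a median of 54%, the other half at 54%: within a point of each other: in this class the two halves do not part; this step is of the less downhill half. Three classes, computed alike and ordered by their median reaction energies, each with that median and, behind it, the median of how far the bonds have come at its saddle points: 238 steps of the kind a hydride shift from boron to carbon in the Lewis adduct of a borane and a carbonyl compound: -37.7 kcal/mol, 9%; this step's own class, 246 steps: -9.5 kcal/mol, 54%; 79 steps of the kind a 1,3-dipolar cycloaddition of nitrous oxide to an alkene: +0.9 kcal/mol, 42%.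

Over the steps of this step's class the bond in C7-C6's place is the further along at the saddle point in 0 of every 100, the one in C9-O1's place in 100; in 0 the two are level or no call can be made; in this step C9-O1 is the further along. Within one point of the median of this step's class: there lie eight of ten or more of its steps, and so much a next step of the class has to allow for. At the more reliable ωB97M-V/def2-TZVP the median reaction energy for the 1,3-dipolar cycloaddition of nitrous oxide to an alkene would be about -5 kcal/mol in place of +0.9 kcal/mol, so over half of the steps counted for it are downhill, not uphill.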